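The step drawn as `C(C)C1=C[C@](/C=C/c2ccccc2)(CC)[C:1](CC)[C@@H]2[C@H](C([C@@H]([C@H]21)C)=O)C.[CH:7](C#N)=[CH2:4]>>CCC1=C[C@](CC)([C@:1]([C@H]2[C@H]1[C@H](C(=O)[C@@H]2C)C)(CC)[CH2:4][CH:7]C#N)/C=C/c1ccccc1` has an ethyl group on the radical carbon C1 of the substrate. C1 lies between a quaternary carbon, which bears a second ethyl group and the styryl arm, and a ring-fusion methine carbon. The substrate contains a six-membered ring fused to a cyclopentanone. In the acrylonitrile, C4 is the unsubstituted terminal carbon of the double bond, and C7 bears the cyano group. C1-C4 forms, C4-C7 falls to a single bond, and the radical centre appears on C7.

In kind, the step is an attack of a carbon radical on an alkene bearing an acceptor group.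

The forecaster reasoned that a tertiary radical would be nucleophilic and the alkene electron-poor. That polar match should favour an early transition state. The forecaster thought that a new quaternary centre beside an existing one would add to the barrier. It reasoned that the radical would have to pyramidalise while the alkene approached these groups. The forecaster assumed that the attraction between the partners would be partly given up at the transition state, which would raise the value further. The forming bond should be long, as for an exothermic addition with an early transition state. The forecaster expected added repulsion to keep the partners apart.

The optimised transition state has C1-C4 measuring 2.28 Å in the transition structure. The forecast of 2.27 Å for C1-C4 is 0.01 Å shorter than the calculated value. The alkene bond shows a C4-C7 length of 1.33 Å at the reactant end of the path and C4-C7 measuring 1.36 Å at the saddle. The two labelled bonds then appear with C1-C4 at 1.54 Å in the path's last minimum and C4-C7 measuring 1.49 Å at the path's product end.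

The origin of energies and structures is OrbMol v2 (a neural network potential). Energies are gas-phase electronic energy, measured from the complex of both partners. The addition has a 9.2 kcal/mol barrier. The blind forecast of 10.5 kcal/mol for the barrier lies 1.3 kcal/mol over the calculated value. Beyond the barrier comes a reaction energy of -19.8 kcal/mol, from start to end of the path. One arrangement and conformer of the partners was followed, and a lower one is not ruled out. The potential was trained to match ωB97M-V/def2-TZVPD.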